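`C[C:5](C(F)F)=[CH2:4].CC(C)[C:6](=[O:10])[O:9][OH:1]>>C[C@@:5]1(C(F)F)[CH2:4][O:1]1.CC(C)[C:6]([OH:10])=[O:9]`

`C[C:5](C(F)F)=[CH2:4].Clc1ccc([C:6](=[O:10])[O:9][OH:1])cc1>>C[C@@:5]1(C(F)F)[CH2:4][O:1]1.Clc1ccc([C:6]([OH:10])=[O:9])cc1`

One class holds both reactions shown: taken from left to right as drawn, either one is an epoxidation of an alkene by a peracid (the Prilezhaev reaction).

The isopropyl member and the 4-chlorophenyl member start from the same alkene and end in the same epoxide. In that alkene, C4 is a methylene end and C5 carries a methyl group and a difluoromethyl group. The other molecule on the left-hand side of each reaction is a peracid: C6 has a double bond to O10 and a single bond to O9, and O9 is joined to O1, which carries H1. The right-hand side holds the epoxide and a carboxylic acid. The epoxide is a three-membered ring of two carbons and one oxygen. In the acid, C6 has a double bond to O9 and a single bond to O10, which now carries the former H1.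

One list of bond changes serves both members. Three bonds are new on the right-hand side: C4-O1 and C5-O1, which close the ring, and H1-O10. Two are gone: O1-H1 and O1-O9. C4-C5 drops to a single bond, O9-C6 rises to a double bond, and C6-O10 drops to a single bond.

The one group that changes is the substituent on C6, isopropyl in one member and 4-chlorophenyl in the other. On each side of the reaction it is bonded directly to C6, an atom whose bonds to O9 and O10 change. The chlorine stands on the ring carbon opposite C6.

The same structures, those optimised in the gas phase, are used in both media; one definition serves both members: right-hand side less left-hand side, taken between the separate, relaxed molecules of the two sides; neither the kind of energy nor the level changes: each number is an electronic reaction energy at B3LYP-D3(BJ)/def2-SVP; lower means further towards the negative; at 1.0 kcal/mol or less apart, two reaction energies are too close to call.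

The reaction energies in the gas phase are -48.5 kcal/mol (the isopropyl member) and -49.6 kcal/mol (the 4-chlorophenyl member): the 4-chlorophenyl member is lower in reaction energy by 1.1 kcal/mol.

For the reaction energy in a conductor-like polarizable continuum model of toluene the calculation returns -49.8 kcal/mol for the isopropyl member and -51.1 kcal/mol for the 4-chlorophenyl member; the 4-chlorophenyl member's reaction energy is the lower of the two, by 1.3 kcal/mol.

Subtracting the isopropyl member's reaction energy from the 4-chlorophenyl member's gives the energy of a formal exchange: the 4-chlorophenyl member's reaction forwards, the isopropyl member's backwards.

From the gas phase to the conductor-like model of toluene, -1.3 kcal/mol is the shift of the isopropyl member's reaction energy and -1.5 kcal/mol that of the 4-chlorophenyl member's: the difference goes from -1.1 kcal/mol to -1.3 kcal/mol, a change of 0.2 kcal/mol.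

For this class the count runs over 570 pairs, which draw on 412 reactions: 0.2 kcal/mol is the median size of a difference's change, 1.5 kcal/mol that of a reaction energy's shift; in eight pairs out of ten the change is 0.5 kcal/mol or less; a lower member is named in the gas phase in 314 pairs; in the conductor-like model of toluene that member stays lower in 302, gives way in none, and the call is too close in 12; this pair is part of that count.

Given a further pair from this class, the difference in the gas phase is kept as the estimate in the conductor-like model of toluene, with 0.5 kcal/mol either way covering eight cases out of ten; of the 314 ranked pairs the ranking survives in 302; for a single reaction energy the median shift is 1.5 kcal/mol, two times the difference's 0.2 kcal/mol or more; whether the continuum model is right in itself, these counts do not say.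

In this pair the difference changes by 0.2 kcal/mol, within the rule's 0.5 kcal/mol; in the gas phase as in the conductor-like model of toluene, the lower reaction energy belongs to the 4-chlorophenyl member.

How often such an estimate holds was counted on some computed cases of the class; for further cases it may hold less often.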